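Begin with the bonds, and read them off `C=C/[CH:3]=[N+:7](\C)[CH2-:9].C[Se][CH:6]=[CH2:1]>>C=C[C@@H:3]1[N:7](C)[CH2:9][CH2:1][C@H:6]1[Se]C`: C3-C6 and C9-C1 have to be made, C3-N7 drops to a single bond, and C6-C1 drops to a single bond. As drawn, from left to right, this step is a 1,3-dipolar cycloaddition of an azomethine ylide to an alkene. What are you looking at on the left? The ylide is a chain of three atoms, C3, N7 and C9, with a positive charge drawn on N7 and a negative charge drawn on C9. C3 carries one hydrogen and a vinyl group, N7 carries a methyl group, and C9 is a methylene end. And its partner? The alkene has two carbons: C6 carries one hydrogen and the methylseleno group, and C1 is a methylene end. Does any pair of atoms part company altogether? No. What do you have on the right, then? You have one neutral molecule with no drawn charges, built on a five-membered ring of C3, N7, C9, C1 and C6. Where are its stereocentres? You will find them at the neighbouring ring atoms C3 and C6, each drawn with a defined configuration.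

Reaction energies are differences between the separate, relaxed molecules of the two sides; only the level of the energy changes: the geometries are those of B3LYP-D3(BJ)/def2-SVP; all energies are electronic energies in the gas phase. This step's reaction energy is -60.5 kcal/mol at B3LYP-D3(BJ)/def2-SVP and -54.3 kcal/mol at B3LYP-D3(BJ)/def2-TZVP, a shift of +6.2 kcal/mol. For this class (449 counted steps), the median shift is +6.7 kcal/mol and eight of ten fall between +5.9 kcal/mol and +8.0 kcal/mol; this step, one of those counted, lies inside that span. For a further step of this class, its reaction energy at B3LYP-D3(BJ)/def2-SVP plus 6.7 kcal/mol stands for the one at B3LYP-D3(BJ)/def2-TZVP; the margin is 1.3 kcal/mol (how far the span above reaches from its median); it is the shift's spread that the margin measures: how near either level comes to the true value is another matter. For this step the rule yields -60.5 kcal/mol plus 6.7 kcal/mol, that is -53.8 kcal/mol; at B3LYP-D3(BJ)/def2-TZVP the calculation gives -54.3 kcal/mol, a gap of 0.5 kcal/mol, inside the margin. This step's reaction energy is better taken from ωB97M-V/def2-TZVP, which on the same geometries gives -69.6 kcal/mol.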